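`CC[O:9][C@H:6]1C[C@H:4]1C`

Two bonds must break and one must form: C6-H6 breaks, C6-C4 breaks and C4-H6 forms. The reactant `CC[O:9][C@H:6]1C[C@H:4]1C` is a cyclopropane in which C6 bears the ethoxy oxygen O9 and the hydrogen H6, while the neighbouring ring carbon C4 bears a methyl group. In the product `CC[O+:9]=[C-:6]C[CH2:4]C` the ring is open. The former H6 now sits on C4, and the chain runs from C6 through the former ring methylene to C4. C6 keeps two neighbours only, O9 and that methylene carbon, and it is drawn with a negative formal charge beside a positive one on O9. O9-C6 rises to a double bond in the drawing. At the saddle point the reacting atoms C4, H6 and C6 form a ring of three atoms, so the hydrogen passes between two carbons that were joined directly in the reactant.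

The saddle point and the minima on both sides of it were located at one level, and every other level enters as a single-point energy on those structures. How high does the saddle point lie above the reactant minimum, and by how much does the answer move when the level is changed? An energy needs a convention, which is this: barriers are counted from the minimum at the reactant end of the path; unless something else is named they are given in electronic energy, in the gas phase, at B3LYP-D3(BJ)/def2-SVP.

For the climb, the calculation gives that with the saddle point and the minima on both sides kept as optimised at B3LYP-D3(BJ)/def2-SVP, the barrier in electronic energy above the minimum at the reactant end of the path in the gas phase comes to 58.9 kcal/mol at M06-2X/def2-TZVP, 56.7 kcal/mol at ωB97M-V/def2-TZVP and 56.2 kcal/mol at B3LYP-D3(BJ)/def2-SVP.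

What does the ring opening cost between the two minima? At the geometry's own level the calculation gives a reaction energy of 31.6 kcal/mol in electronic energy between the minima at the two ends of the path at B3LYP-D3(BJ)/def2-SVP in the gas phase. The first single-point level gives a reaction energy of 33.8 kcal/mol in electronic energy between the minima at the two ends of the path at M06-2X/def2-TZVP//B3LYP-D3(BJ)/def2-SVP in the gas phase. The second gives a reaction energy of 29.7 kcal/mol in electronic energy between the minima at the two ends of the path at ωB97M-V/def2-TZVP//B3LYP-D3(BJ)/def2-SVP in the gas phase.

There remain the shifts of the barrier against the level of the geometry, taken in the same order of levels. According to the calculation, going from B3LYP-D3(BJ)/def2-SVP to M06-2X/def2-TZVP//B3LYP-D3(BJ)/def2-SVP, in electronic energy in the gas phase, raises the barrier, counted from the minimum at the reactant end of the path, by 2.7 kcal/mol. For the other functional, going from B3LYP-D3(BJ)/def2-SVP to ωB97M-V/def2-TZVP//B3LYP-D3(BJ)/def2-SVP, in electronic energy in the gas phase, moves the barrier, counted from the minimum at the reactant end of the path, by 0.5 kcal/mol, which counts as about the same.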